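`C=[C:3]1[CH-:6][CH2:2][N@@H+:7]1C`

In the reactant, a methylene group is double-bonded to C3, and N7 carries a methyl group and one hydrogen; the step as drawn is `C=[C:3]1[CH-:6][CH2:2][N@@H+:7]1C>>C=[C:3]([CH:6]=[CH2:2])[NH:7]C`. The bonds that change in this step: a carbon-nitrogen bond breaks and a carbon-carbon single bond becomes a double bond; the members of its class, steps that start from one molecule, drawn from a public data set and recomputed here, share this pattern. The class takes in which changing bonds share an atom and leaves out all else in a structure; in size the members go up to 10 non-hydrogen atoms. The reactant is a four-membered ring of three carbons and one nitrogen, running C3, C6, C2, N7 and back to C3. It bears two formal charges on ring atoms that share no bond: a positive charge on N7, with its four bonds, and a negative charge on C6, which bears one hydrogen and stands between C3 and C2. C2 is a methylene carbon, bonded to C6 on one side and to N7 on the other, so it is, like C3, a ring atom next to both charged centres. N7-C2 breaks and the ring opens; C6-C2 rises to a double bond. The product is an open-chain diene with no formal charge: the new vinyl group on C3 ends in C2, now a terminal methylene carbon, and N7 now bears C3, its methyl group and one hydrogen as a neutral amine nitrogen. In this class one molecule passes through the saddle point; its barriers here are measured from the minimum at the reactant end of the path, at B3LYP-D3(BJ)/def2-SVP, gas phase, on that level's own geometries and harmonic frequencies. The zero-point energy is the vibrational energy left at absolute zero; the saddle point's share less the starting point's is added to the electronic barrier. A correction of -1.1 kcal/mol leads from this step's barrier of 8.6 kcal/mol in electronic energy to 7.5 kcal/mol with zero-point energy. Among 74 steps of this class the correction runs from -1.4 kcal/mol to -0.7 kcal/mol in four cases of five, with -1.1 kcal/mol as its median; the step told here lies inside that range. For a further step of the class: its electronic barrier less 1.1 kcal/mol, margin 0.4 kcal/mol: enough in at least four of five counted steps. Checked on this step itself: 7.5 kcal/mol from the rule, 7.5 kcal/mol from the calculation, a distance of 0.0 kcal/mol, inside the margin.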